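In the step `C[Se@@:2](=[O:1])[CH2:9][CH2:7]c1ccc(C#N)cc1>>C[Se:2][OH:1].N#Cc1ccc([CH:7]=[CH2:9])cc1`, which bonds are made and broken, what is the computed barrier, where does the step stand in its class, and what margin belongs to a further step of that class?

H7-O1 has to form, while H7-C7 and C9-Se2 have to break. As drawn, from left to right, this step is a selenoxide syn elimination. In the reactant, Se2 carries a methyl group, the doubly bonded oxygen O1 and the methylene carbon C9, and it is drawn as a stereocentre. C9 is joined to C7, a second methylene carbon, which holds H7, one further hydrogen and a benzene ring with a cyano group in the para position. O1 and H7 therefore start on different atoms, with C9 and C7 lying between them along the chain from Se2. H7 passes from C7 to O1, and Se2 leaves C9. C7-C9 rises to a double bond, and Se2-O1 drops to a single bond. Two molecules result. One is `C[Se:2][OH:1]`, in which Se2 holds the methyl group and O1, and O1 holds the former H7. The other is `[CH2:9]=[CH:7]c1ccc(C#N)cc1`, in which C9 is a terminal methylene end and C7 bears the ring.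

A barrier is counted from the reactant at its lowest located minimum; the level is B3LYP-D3(BJ)/def2-SVP throughout, and the kind of energy is electronic; a solvent model enters by single points alone, on the geometries optimised in the gas phase. The barrier of this step is 18.2 kcal/mol in the gas phase, 18.4 kcal/mol in a conductor-like polarizable continuum model of acetonitrile; the shift with the change of medium is +0.2 kcal/mol. Looking at all 134 counted steps of this class, the barrier shifts by a median of +2.1 kcal/mol, in eight of ten steps by +0.8 kcal/mol to +3.0 kcal/mol; this step, itself counted, lies below that span. For a further step that belongs to this class, its barrier in the gas phase plus 2.1 kcal/mol stands for the one in the conductor-like model of acetonitrile; the margin that goes with the estimate is 1.3 kcal/mol, the span's greatest distance from the median; what the margin covers is the shift's spread among the counted steps, not a model's error; more than half of the median shift is margin here (1.3 kcal/mol of 2.1 kcal/mol): the direction carries to a further step, the size much less so. Worked through for this step, 18.2 kcal/mol plus 2.1 kcal/mol equals 20.3 kcal/mol, and the calculation in the conductor-like model of acetonitrile has 18.4 kcal/mol, a distance of 1.9 kcal/mol, outside the margin; had nothing been added, only 0.2 kcal/mol would lie between the two: this step is served better without the rule.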